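At the reactant end of the path stands `C=[CH:5]/[O+:1]=[C:6](/C)[NH:7][O-:3]`. A vinyl group hangs by its carbon C5 on the positively charged oxygen O1. O1 is drawn with a double bond to C6, which also carries a methyl group and the nitrogen N7. N7 bears one hydrogen and the negatively charged oxygen O3. The chain O1, C6, N7, O3 therefore has a charged oxygen at each of its ends, and the vinyl carbon is attached to one of them.

The product is `C=[CH:5][O:3][NH:7][C:6](C)=[O:1]`. Here C5 is attached to O3, and O1 is the oxygen of a neutral carbonyl group on C6. Reading one structure against the other, C5-O3 forms and C5-O1 breaks. The vinyl group passes from one oxygen of the chain to the other, and both formal charges are gone. With C5 counted in, the reacting atoms O1, C6, N7, O3 and C5 make up a ring of five atoms at the transition state.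

Several things are open. Does C5 let go of O1 and then bind to O3, or do the two events run side by side? Where on the way does the top of the energy profile lie? How high is it? And where does the energy stand once C5 has arrived at O3?

Two conventions are needed for what comes. On energies, the level is B3LYP-D3(BJ)/def2-SVP in the gas phase and the energies are given in electronic energy, unless something else is named; a barrier is counted from the minimum at the reactant end of the path. On bonding, bond orders are Wiberg bond orders in the IAO basis.

The place to look at in the molecule is the carbon C5 between its two oxygens: how long is its contact to O3, and how intact is its link to O1? The calculation gives one such view on the reactant side of the profile: 24% into the stretch of the path in which the bonds change, the electronic energy at B3LYP-D3(BJ)/def2-SVP in the gas phase stands at 13.7 kcal/mol above the minimum at the reactant end of the path; C5-O3 is 2.07 Å long (bond order 0.17), C5-O1 is 1.47 Å long (0.88).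

Next comes the question of the top of the profile. In the calculation, the transition state lies at 48% of the stretch of the path in which the bonds change. At that place both oxygens hold on to C5, and the ring of five atoms is closed through it.

How high is this top? For the path itself the calculation gives a barrier of 26.3 kcal/mol in electronic energy above the minimum at the reactant end of the path at B3LYP-D3(BJ)/def2-SVP in the gas phase. A second energy on the same geometries gives a barrier of 23.9 kcal/mol in electronic energy above the minimum at the reactant end of the path at ωB97M-V/def2-TZVP//B3LYP-D3(BJ)/def2-SVP in the gas phase.

Now the order of the two events at C5 can be taken up. According to the calculation, along the path C5-O3 and C5-O1 change together. In the calculation, the path runs in one stage.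

What remains is the product side. The thing to look at there is again C5: its distance to the oxygen it has left, its bond to the oxygen it has reached, and the energy that goes with this arrangement. Close to the end of the stretch the calculation gives this view of the vinyl carbon: 98% into the stretch of the path in which the bonds change, the electronic energy at B3LYP-D3(BJ)/def2-SVP in the gas phase stands at -9.2 kcal/mol above the minimum at the reactant end of the path; C5-O3 is 1.41 Å long (bond order 0.97), C5-O1 is 2.32 Å long (0.05).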